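Two bonds have to break in `O=[c:9]1[o:4][c:7](-c2ncco2)[n:2][s:8]1>>O=[C:9]=[O:4].c1coc([C:7]#[N+:2][S-:8])n1`: C7-O4 and S8-C9, both in the same five-membered ring, and no bond forms between atoms that start apart. The reactant is a neutral heterocycle whose ring runs through C9, O4, C7, N2 and S8. C9 is a carbonyl carbon: it carries an exocyclic oxygen and stands between O4 and S8. C7 stands between O4 and N2 and bears the ring's one substituent, an oxazole attached through the carbon that lies between the nitrogen and the oxygen of that second ring. S8 has N2 and C9 as its two neighbours. The cleavage splits the ring into two molecules. One is carbon dioxide, in which C9-O4 rises to a double bond and C9 bears two double bonds to oxygen. The other is an open chain that ends in S8: C7-N2 rises to a triple bond, N2 carries a formal positive charge, and S8, now bound to N2 alone, carries a formal negative charge.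

Of this reaction's class 30 reactions are computed by us and summarised on a card (the numbers of one class's reactions, counted together); each is, as drawn, a loss of carbon dioxide from a 1,3,4-oxathiazol-2-one to a nitrile sulfide; without exception they start from a 1,3,4-oxathiazol-2-one with an aryl, hetaryl, alkyl or substituted alkyl group at position 5. Energies are electronic energies at ωB97M-V/def2-TZVP//B3LYP-D3(BJ)/def2-SVP in the gas phase; a barrier counts from the minimum at the reactant end of the path. The barriers on the card centre on a median of 42.1 kcal/mol and, for eight of ten, stay between 38.6 kcal/mol and 43.3 kcal/mol. As an estimate for a member left out, the median of the others has a mean absolute error of 1.7 kcal/mol; for 70% of the members it lies within two kcal/mol. The estimate for this reaction is 42.0 kcal/mol: the median of the members beside it. Computed, this reaction's barrier comes to 44.8 kcal/mol. Held against the range that eight in ten of the card's barriers fill, this barrier lies over its upper end. Estimate and calculation lie 2.8 kcal/mol apart, the estimate too low; on the mean the card errs by 1.7 kcal/mol, so this miss is the larger. At the saddle point, the card has C7-O4 between 2.01 Å and 2.05 Å in eight of ten reactions and estimates 2.04 Å; calculated: 1.99 Å; the card has S8-C9 between 2.18 Å and 2.25 Å in eight of ten reactions and estimates 2.21 Å; calculated: 2.25 Å.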